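Look at the groups around the reacting atoms in `C[C:2](=[CH2:6])[CH2:4][O:1][C:8](C(F)(F)F)=[NH:7]>>C[C:2]([CH2:6][NH:7][C:8](C(F)(F)F)=[O:1])=[CH2:4]`: a trifluoromethyl group sits on C8, a methyl group sits on C2, and N7 carries one hydrogen. As drawn, from left to right, this step is a [3,3]-sigmatropic rearrangement of an allylic imidate to an amide (the Overman type).

What does the reactant hold? You can read it as a chain of six atoms, running C6, C2, C4, O1, C8, N7. C6 is a methylene end, double-bonded to C2. C2 bears the methyl group and is single-bonded to C4, a methylene group joined to O1. O1 is single-bonded to C8, and C8, which bears the trifluoromethyl group, is double-bonded to N7 at the far end of the chain.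

Which bonds must change? Take the two ends of the chain: N7-C6 forms, a new bond between the nitrogen and the methylene end. In the same step O1-C4 breaks, so one bond forms and one breaks. What happens to the double bonds? On the heteroatom side, C8-O1 rises to a double bond and N7-C8 drops to a single bond. On the carbon side, C4-C2 rises to a double bond and C2-C6 drops to a single bond. The bonds to the methyl group and to the trifluoromethyl group stay as drawn.

And the saddle point? There the reacting atoms O1, C4, C2, C6, N7 and C8 form a ring of six atoms, in a chair.

What is new in the product? N7 now stands between C6 and C8 and keeps its hydrogen, and C4 is now the methylene end.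

Barriers from the reactant at its lowest located minimum, in electronic energy, in the gas phase, on geometries optimised at B3LYP-D3(BJ)/def2-SVP. At M06-2X/def2-TZVP this step's barrier is 39.1 kcal/mol, at ωB97M-V/def2-TZVP 37.2 kcal/mol: a move by -1.9 kcal/mol. That move has a median of -2.1 kcal/mol in its class (85 steps computed alike) and runs from -3.0 kcal/mol to -1.4 kcal/mol in eight of ten: this step lies inside that span. For a next step of this class computed alike: add the class's median to the barrier at M06-2X/def2-TZVP and allow for 0.9 kcal/mol: so near the sum came to the barrier at ωB97M-V/def2-TZVP in eight of ten or more of these steps. For this step too the sum came within the allowance: 37.0 kcal/mol, 0.2 kcal/mol from its barrier at ωB97M-V/def2-TZVP.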